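The forecaster could see the structures and the list of bonds that change, and it could see no number of the calculation. The reaction as drawn is `[N-:2]=[N+:1]=[O:6].CC(C)(C)O[C:7]1=[CH:5]CCC1>>CC(C)(C)O[C@@:7]12CCC[C@@H:5]1[O:6][N:1]=[N:2]2`. The step drawn here, read from left to right, is a 1,3-dipolar cycloaddition of nitrous oxide to an alkene. Partner A is `[N-:2]=[N+:1]=[O:6]`, which bears N1, N2 and O6, and partner B is `CC(C)(C)O[C:7]1=[CH:5]CCC1`, which bears C5 and C7.

N1 stands in the middle of partner A, bonded to N2 and to O6, and the drawing gives it the formal positive charge and N2 the formal negative one. Partner B is a five-membered carbon ring with a double bond between C5 and C7. C7 bears the tert-butoxy group through its oxygen atom, and C5 bears one hydrogen. Two bonds form, O6-C5 and N2-C7. The C5-C7 double bond drops to a single bond, and the O6-N1 double bond drops to a single bond. The product is drawn with a new five-membered ring of O6, N1, N2, C7 and C5, fused to the carbon ring.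

The forecaster reasoned that partner A would be a reluctant reaction partner. It argued that bending the linear frame would cost a great deal of energy. The forecaster judged that an electron-rich alkene would lower the barrier, and that the deformation of partner A would still dominate it. The forecaster reasoned that the tert-butoxy group on C7 would push electron density onto C5. It inferred that C5 would be the carbon most ready to donate. It expected O6-C5 to be the shorter of the two forming bonds at the transition state. The forecaster thought that the oxygen end of partner A would be a weak electrophile, and it concluded that the difference between the two bonds should stay moderate. The forecaster judged that the product would be weakly bound, and it pictured a central transition state.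

Now the calculation. The path has a single stage. Its saddle point has a single imaginary frequency of 444i cm-1. The motion across that point is shared out between the two new contacts: O6-C5 makes up 53% of the stretching of the two forming bonds in the imaginary mode, and N2-C7 makes up 47% of the stretching of the two forming bonds in the imaginary mode.

The oxygen end comes first in this account of the geometry. The path ends with an O6-C5 distance of 1.43 Å at the product end of the path and passes through an O6-C5 distance of 2.05 Å at the transition state. The forecast of 2.08 Å for O6-C5 is 0.03 Å longer than the calculated value and counts as a hit. For the nitrogen end, the corresponding pair is an N2-C7 distance of 1.50 Å at the product end of the path and an N2-C7 distance of 2.07 Å at the transition state. The forecast of 2.35 Å for N2-C7 is 0.28 Å longer than the calculated value.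

How far have the bonds come at that point? Bond orders are Wiberg bond orders in the IAO basis and charges are IAO charges, at B3LYP-D3(BJ)/def2-SVP. The new contacts appear as O6-C5 with a bond order of 0.35 at the transition state and N2-C7 with a bond order of 0.38. The bonds that the partners bring in stand at O6-N1 with a bond order of 1.35, C5-C7 with a bond order of 1.35 and N2-N1 with a bond order of 2.07. On the scale from one end of the path to the other, O6-C5 stands at 37% of its change in bond order, and N2-C7 stands at 42% of its change in bond order. The two forming bonds have made 40% of their change in bond order on average. The blind forecast that the transition state would be central does not hold: this is an early transition state. Electrons have also moved between the two molecules: partner A has taken up 0.26 e of charge at the transition state, and partner B has given up 0.26 e of charge at the transition state.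

The energy of the step remains. What follows is electronic energy at ωB97M-V/def2-TZVP on geometries from B3LYP-D3(BJ)/def2-SVP in the gas phase, with each barrier counted from the complex of the two partners, wherever nothing else is named. The two ends of the path are separated by a reaction energy that comes to -9.6 kcal/mol between the minima at the two ends of the path, in electronic energy at ωB97M-V/def2-TZVP//B3LYP-D3(BJ)/def2-SVP in the gas phase. What does it cost to bring each molecule into its saddle-point shape? The electronic distortion energy of partner A at B3LYP-D3(BJ)/def2-SVP in the gas phase, 39.7 kcal/mol, is larger than that of partner B, 10.8 kcal/mol. Against this cost stands an electronic interaction energy of -26.1 kcal/mol between the two distorted partners at the transition state at B3LYP-D3(BJ)/def2-SVP in the gas phase. From the other starting point, the calculation has a barrier that comes to 24.3 kcal/mol above the separated molecules, in electronic energy at B3LYP-D3(BJ)/def2-SVP in the gas phase. The step as drawn then carries a barrier that comes to 34.2 kcal/mol above the complex of the two partners, in electronic energy at ωB97M-V/def2-TZVP//B3LYP-D3(BJ)/def2-SVP in the gas phase. The blind forecast of 29.0 kcal/mol for the barrier in electronic energy above the complex of the two partners at ωB97M-V/def2-TZVP//B3LYP-D3(BJ)/def2-SVP in the gas phase lies 5.2 kcal/mol under the calculated value.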